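`[RhH2+:3]<-1<-2(<-[CH2:2]=[CH:5]2c2c(c(n[o:4]2)-c2ccc(OC)cc2)-c2ccc(cc2)OC)(<-[OH:7]C)<-[P:6](CC[P:1]1(C)C)(C)C`

Around Rh3 sit two hydrides, H3 among them, and the vinyl carbons C2 and C5: `[RhH2+:3]<-1<-2(<-[CH2:2]=[CH:5]2c2c(c(n[o:4]2)-c2ccc(OC)cc2)-c2ccc(cc2)OC)(<-[OH:7]C)<-[P:6](CC[P:1]1(C)C)(C)C>>[RhH+:3]<-1(<-[P:6](C)(CC[P:1]1(C)C)C)(<-[OH:7]C)[C@@H:5]([CH3:2])c1[o:4]nc(c1-c1ccc(cc1)OC)-c1ccc(cc1)OC` At the start Rh3 bears bis(dimethylphosphino)ethane and methanol. An arrow in the drawing shows a ligand atom that lends electrons to the metal, and neighbouring carbons with arrows are held side-on as one unit. The vinyl group hangs from an isoxazole ring that bears two methoxyphenyl groups, and H7 is the hydroxyl hydrogen of the methanol. What happens here is a hydride shift from a cationic rhodium dihydride to the end carbon of a bound alkene. At the start the alkene is already lined up with the bond from Rh3 to H3. OrbMol v2 (a neural network potential) gave both geometries and energies. The system is a cation with one charge, computed without a counterion.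

The forecaster, given a note on the starting form, the drawing and the kind of step but no number, took the metal as a cationic, electron-poor center held by a compact, strongly donating chelate, with methanol as a weak, labile ligand. It thought the second hydride, staying on the metal, would loosen whatever sat opposite it. It read the note on the starting form as leaving little reorganization to do, with H3 only having to slide onto C2 through a four-centered arrangement, an easy kind of shift on cationic late-metal centers. Delivery to the unhindered end carbon left the metal on C5, where the electron-poor ring helped the new metal-carbon bond, while crowding from the neighbouring aryl-bearing ring and a twist of the ring as C5 pyramidalized pushed the other way, and it settled on a modest barrier. It judged the trade of bonds favorable, but reasoned that the opened coordination site, only partly repaid by a weak contact from O4 or an agostic contact from the new methyl group, left the step only gently downhill. It pictured Rh3-H3 as only slightly stretched at the transition state, with H3 still held by the metal as it reached C2.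

This is a single step of the cycle, from a complex treated as formed. Forms with the ligands rearranged were not computed. OrbMol v2 imitates ωB97M-V/def2-TZVPD; a small network trained at this level on similar steps corrected its electronic energies. Electronic energies include no zero-point energy, and a hydrogen moves in this step. The scale is gas-phase electronic energy, from the starting minimum. The shift costs a 4.9 kcal/mol barrier. The barrier rests on one starting conformer. For the barrier the forecast came to 8.0 kcal/mol, 3.1 kcal/mol too high. Counted from the start, the final form is 1.7 kcal/mol lower, and the profile gives 6.6 kcal/mol for the reverse step. The guess for end minus start, -7.0 kcal/mol, ended up 5.3 kcal/mol too low.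

At the finish the drawing has C5 bonded to Rh3 and C2 as a methyl group. C2-H3 forms, and Rh3-H3 and Rh3-C2 pass into an agostic contact. C2-H3 is 1.17 Å at the finish. No length is given for C2-H3 at the saddle point, where the method is less sure. Rh3-H3 comes to 1.63 Å at the top, against 1.58 Å at the outset and 1.90 Å at the finish. The guess of 1.68 Å for Rh3-H3 in the transition state ended up 0.05 Å too long. Rh3-C2 is 2.23 Å at the outset, 2.23 Å at the top and 2.35 Å at the finish. The drawing omits it, but at the end H3 and C2 are still held by Rh3, an agostic contact. At the top Rh3-C5 is 2.17 Å, at the finish 2.08 Å. At the top C5-C2 is 1.43 Å; it is 1.38 Å at the outset and 1.50 Å at the finish. The remaining distances belong to the chelate and the methanol. At the top Rh3-P1 is 2.31 Å; it is 2.35 Å at the outset and 2.22 Å at the finish. At the outset Rh3-P6 is 2.26 Å, at the top 2.30 Å, at the finish 2.35 Å. The distance H7···O4 passes from 1.8 Å through 1.9 Å at the top to 1.9 Å.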